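The reactant `C[C@H]1[C@H:3](C)[NH+:7]1[O-:5]` is a three-membered ring of two carbons and one nitrogen. Each ring carbon bears a methyl group and a hydrogen. The nitrogen N7 is drawn with a positive formal charge and carries two substituents outside the ring: the hydrogen H7 and the oxygen O5, which is drawn with a negative formal charge. C3 is one of the two ring carbons and is bonded directly to N7. The product `CC([CH2:3]C)[N:7]=[O:5]` is an open chain. In it C3 has become a methylene carbon that holds the former H7, while N7 remains attached to the other former ring carbon and is drawn with a double bond to O5.

Comparison of the two drawings fixes what has to happen. The ring bond C3-N7 breaks. The bond N7-H7 breaks, and the bond C3-H7 forms, so the hydrogen passes from nitrogen to the neighbouring carbon. The bond N7-O5 rises to a double bond and lies outside the ring of three atoms, C3, N7 and H7, across which the hydrogen moves.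

The drawings leave several matters open. Does the ring open while the hydrogen moves, or do these events come one after the other? Do the two bonds to H7 change in one motion? Where on the path does the transition state lie, and how high is it?

Two conventions are needed for the discussion: the bond orders are of Wiberg's kind, in the IAO basis and the charges are IAO charges, and what follows is electronic energy at B3LYP-D3(BJ)/def2-SVP in the gas phase wherever nothing else is named, with each barrier counted from the minimum at the reactant end of the path.

The path is followed from the reactant end, and the quantity to look at is the ring bond set against the two bonds to the hydrogen. In the calculation, at 26% of the stretch of the path in which the bonds change the electronic energy at B3LYP-D3(BJ)/def2-SVP in the gas phase is 9.9 kcal/mol above the minimum at the reactant end of the path, with C3-H7 at 2.33 Å (bond order 0.00), N7-H7 at 1.04 Å (0.86), C3-N7 at 2.00 Å (0.53). As for the sequence of ring opening and hydrogen shift, along the path N7-H7 lags behind C3-N7, and along the path C3-H7 lags behind C3-N7.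

The next matter is the hydrogen itself, which leaves one atom and arrives at another. For this pair, along the path N7-H7 and C3-H7 change together. On the overall form of the profile, the path runs in two stages through a single transition state, with no minimum between them.

The position of the saddle point is then the remaining question of place: the transition state comes at 73% of the stretch of the path in which the bonds change. The computed profile has a 16.2 kcal/mol barrier in electronic energy above the minimum at the reactant end of the path at B3LYP-D3(BJ)/def2-SVP in the gas phase. A single-point evaluation on the same geometries yields a 25.3 kcal/mol barrier in electronic energy above the minimum at the reactant end of the path at ωB97M-V/def2-TZVP//B3LYP-D3(BJ)/def2-SVP in the gas phase.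

What remains is the product end, where the point of interest is the state of all three bonds once the hydrogen sits on carbon: at 98% of the stretch of the path in which the bonds change the electronic energy at B3LYP-D3(BJ)/def2-SVP in the gas phase is 13.7 kcal/mol below the minimum at the reactant end of the path, with C3-H7 at 1.10 Å (bond order 0.89), N7-H7 at 1.90 Å (0.05), C3-N7 at 2.21 Å (0.06).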